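Start with the drawn reactant, `C[N:3]1[C:4](=O)C[CH:5]=[C:8]1N`. It is a five-membered ring. N3 carries a methyl group and is bonded to two ring carbons, C4 and C8. C4 is a carbonyl carbon, and a methylene group joins it to C5. C5 is doubly bonded to C8, and C8 bears a free amino group.

What has to happen to reach `C/[N:3]=[C:8](\N)[CH:5]1C[C:4]1=O`? C4-C5 forms and N3-C4 breaks. C4, C5 and the methylene carbon then make up a three-membered ring that keeps the carbonyl group. N3-C8 rises to a double bond, and C8-C5 drops to a single bond. The four reacting atoms N3, C4, C5 and C8 form a ring of four atoms at the transition state.

What would one expect from the structures alone? The forecaster reasoned that C5 would attack the carbonyl carbon and that N3 would leave only afterwards. It therefore expected the new carbon-carbon bond to change before the amide bond, with one transition state but two recognizable stages. The forecaster argued that an amide bond and a five-membered ring would be given up for a three-membered ketone. The product should then sit above the reactant, and the transition state should be late. The forecaster thought that the angle of attack inside the ring would be poor, so the barrier was expected to be large.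

Before any number, two conventions. On energies, what follows is electronic energy at B3LYP-D3(BJ)/def2-SVP in the gas phase wherever nothing else is named, with each barrier counted from the minimum at the reactant end of the path. On the bonds, the bond orders are of Wiberg's kind, in the IAO basis and the charges are IAO charges.

Where do C4 and its two partners stand near the reactant end of the path? The calculation gives that at 24% of the stretch of the path in which the bonds change the electronic energy at B3LYP-D3(BJ)/def2-SVP in the gas phase is 33.4 kcal/mol above the minimum at the reactant end of the path, with C4-C5 at 2.21 Å (bond order 0.04), N3-C4 at 1.53 Å (0.89).

Where does the top of the path lie? According to the calculation, the transition state comes at 73% of the stretch of the path in which the bonds change. On the position: the blind forecast that the transition state would be late holds: judged by how far the bond changes have come, the transition state is late.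

The next thing to look at is the same pair of distances just beyond the top. There, at 76% of the stretch of the path in which the bonds change the electronic energy at B3LYP-D3(BJ)/def2-SVP in the gas phase is 65.5 kcal/mol above the minimum at the reactant end of the path, with C4-C5 at 1.76 Å (bond order 0.59), N3-C4 at 2.13 Å (0.27).

How is each of the two bonds placed on the path? The calculation finds that N3-C4 is half changed at 52% of the stretch of the path in which the bonds change, and that C4-C5 is half changed at 70% of that stretch. On the sequence: the blind forecast that C4-C5 would change before N3-C4 along the path has the numbers leaning against it: they put N3-C4 ahead, though not by enough on every measure for a firm call.

How many stages does the path have? On its shape: the forecast that the path would run in two stages does not hold: the path has a single stage.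

How high is the climb? The calculation gives a barrier of 65.7 kcal/mol in electronic energy above the minimum at the reactant end of the path at B3LYP-D3(BJ)/def2-SVP in the gas phase. On the same geometries, the second functional gives a barrier of 66.2 kcal/mol in electronic energy above the minimum at the reactant end of the path at ωB97M-V/def2-TZVP//B3LYP-D3(BJ)/def2-SVP in the gas phase. On the height: the blind forecast of 52.0 kcal/mol for the barrier in electronic energy above the minimum at the reactant end of the path at B3LYP-D3(BJ)/def2-SVP in the gas phase came out 13.7 kcal/mol too low.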